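Two bonds have to be made in `[CH:7]#[N+:1][S-:3].C/[CH:6]=[N:8]/c1ccc(F)cc1>>C[C@@H:6]1[S:3][N:1]=[CH:7][N:8]1c1ccc(F)cc1`: C7-N8 and S3-C6. Nothing breaks outright. C7-N1 goes from a triple bond to a double bond, and N8-C6 drops to a single bond. The product `C[C@@H]1SN=CN1c1ccc(F)cc1` has a five-membered ring, built from sulfur, two nitrogens and two carbons.

Now make one change. The partner `[CH:7]#[N+:1][S-:3]` carries a hydrogen on C7, and `FC(F)[C:7]#[N+:1][S-:3]` carries a difluoromethyl group there. The other partner, `C/[CH:6]=[N:8]/c1ccc(F)cc1`, stays as it is. So the change sits directly on a reacting atom: C7 is the carbon that takes the new bond to N8. The group is bonded to neither S3 nor C6.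

Anyone making these rings wants two answers. What does the group do to the barrier? And what does it do to the way the two new bonds come in?

Energies are given in electronic energy at ωB97M-V/def2-TZVP//B3LYP-D3(BJ)/def2-SVP in the gas phase and a barrier is counted from the separated molecules, unless something else is named. In the calculation, from the hydrogen member to the difluoromethyl member the barrier in electronic energy above the separated molecules at ωB97M-V/def2-TZVP//B3LYP-D3(BJ)/def2-SVP in the gas phase goes down by 3.8 kcal/mol, from 2.7 kcal/mol to -1.1 kcal/mol.

Now the two transition states. The bond orders are of Wiberg's kind, in the IAO basis, at B3LYP-D3(BJ)/def2-SVP. The bond to look at next is C7-N8, on the carbon that carries the group. Then comes S3-C6, on the side of the ring away from it. How far has each one come in each member? Side by side, the two members are about the same in the mean share of their change in bond order that the two forming bonds have made, the share of its change in bond order that C7-N8 has made and the share of its change in bond order that S3-C6 has made, all at the transition state.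

Where do the two saddle points stand on the path? The optimised structures say that the transition state is early in both members. And how evenly do the two bonds change? On that count, the synchronicity at the transition state of the hydrogen member, 0.79, is larger than that at the transition state of the difluoromethyl member, 0.73.

Then the end of the step, with the finished rings `C[C@@H]1SN=CN1c1ccc(F)cc1` and `C[C@H]1SN=C(C(F)F)N1c1ccc(F)cc1`. Computed for the whole step, the reaction energy in electronic energy between the separate, relaxed molecules of the two sides at ωB97M-V/def2-TZVP//B3LYP-D3(BJ)/def2-SVP in the gas phase for the difluoromethyl member, -53.6 kcal/mol, is lower than that for the hydrogen member, -48.3 kcal/mol.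

The same two saddle points also have barriers from the method that optimised them: the barrier in electronic energy above the separated molecules at B3LYP-D3(BJ)/def2-SVP in the gas phase for the difluoromethyl member, -5.0 kcal/mol, is lower than that for the hydrogen member, -1.2 kcal/mol.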